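`CN/[CH:4]=[CH:1]/[CH2:8][CH2:7][NH2:9]`

A methylamino group sits on C4 of the reactant, C4 is doubly bonded to C1, and the chain of C8 and C7 on C1 ends in a primary amino group at N9, as drawn in `CN/[CH:4]=[CH:1]/[CH2:8][CH2:7][NH2:9]>>[NH:9]=[CH2:7].CN[CH2:4][CH:1]=[CH2:8]`. The steps of one class all share one pattern of changing bonds between the same elements; in this step a carbon-hydrogen bond forms, a carbon-carbon bond breaks, a hydrogen-nitrogen bond breaks, a carbon-carbon single bond becomes a double bond, a carbon-nitrogen single bond becomes a double bond and a carbon-carbon double bond becomes a single bond; the members are steps that start from one molecule, taken from two public data sets and computed anew. In the steps of one class the same bonds change and the same ones share an atom; the members have at most 10 non-hydrogen atoms.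

The reactant is one open-chain molecule with two nitrogen atoms. N9 bears two hydrogens, one of them H9, and the nitrogen on C4 bears one hydrogen and a methyl group. C4 and C1 carry one hydrogen each, C8 and C7 two each, and the methylamino group and the chain stand trans across the C4-C1 double bond. N9-H9 breaks and C4-H9 forms. C7-C8 breaks, and this cleavage divides the molecule in two. C7-N9 rises to a double bond, C8-C1 rises to a double bond, and C4-C1 drops to a single bond. At the saddle point the reacting atoms form a ring of six atoms: C4, H9, N9, C7, C8 and C1. The products are `C=N` and `[CH2:8]=[CH:1][CH2:4]NC`, in which C4 now bears two hydrogens beside the methylamino group and C8 is a terminal methylene.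

Geometries from B3LYP-D3(BJ)/def2-SVP; on them electronic energies in the gas phase, barriers from the minimum at the reactant end of the path. From M06-2X/def2-TZVP to ωB97M-V/def2-TZVP this step's barrier goes from 60.8 kcal/mol to 62.0 kcal/mol: by +1.2 kcal/mol. For that change the class's median is +1.4 kcal/mol over 62 steps computed alike; eight of ten lie between -0.2 kcal/mol and +2.1 kcal/mol; this step lies inside that span. The class's median move, +1.4 kcal/mol, is smaller than the allowance, so it is the allowance that counts; what carries over to a next step computed alike is the barrier at M06-2X/def2-TZVP plus the class's median, with an allowance of 1.6 kcal/mol, as an estimate of the barrier at ωB97M-V/def2-TZVP: eight of ten or more of the counted steps lay inside. If nothing is added, this step's barrier at M06-2X/def2-TZVP is 1.2 kcal/mol off the one at ωB97M-V/def2-TZVP; the sum with the median, 62.2 kcal/mol, is 0.2 kcal/mol off, within the allowance. This step belongs to the 62 steps counted.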